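Which bonds have to be made and broken in `c1ccc([NH2+:5][BH3-:4])cc1.C[C:9](C(F)(F)F)=[O:8]>>c1ccc([NH:5][BH2:4])cc1.C[C@H:9](C(F)(F)F)[OH:8]`? H5-O8 and H4-C9 form, and H5-N5 and B4-H4 break. Start with the left-hand side. In `[BH3-:4][NH2+:5]c1ccccc1` the boron atom B4 carries three hydrogens and a formal minus charge, and one of those hydrogens is H4. The nitrogen N5 next to it carries two hydrogens, one of them H5, along with a phenyl ring and a formal plus charge. The phenyl ring has six carbons, and none of its bonds changes.

Who takes the two hydrogens? The partner `C[C:9](=[O:8])C(F)(F)F` is a ketone: C9 bears a methyl group and a trifluoromethyl group and is doubly bonded to O8. H4 ends up on C9, H5 ends up on O8, and C9-O8 drops to a single bond. You can see that each hydrogen crosses from one molecule to the other, one from boron to carbon and one from nitrogen to oxygen.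

What comes out on the right? In `[BH2:4][NH:5]c1ccccc1`, B4 has two hydrogens and N5 has one hydrogen and the phenyl ring, and neither atom bears a formal charge. The other product, `C[C@@H:9]([OH:8])C(F)(F)F`, is an alcohol: C9 carries the methyl group, the trifluoromethyl group, the former H4 and O8, and the former H5 sits on O8. Those are four different groups on C9, and the product is drawn with one defined configuration at that carbon.

What does it take to pass the saddle point between these two sides? Each number in a solvent rests on single points at the gas-phase geometries, in electronic energy at B3LYP-D3(BJ)/def2-SVP, and is set against the gas phase; the barrier is counted from the complex of the two partners; up to 0.5 kcal/mol counts as about the same. The calculation gives this step a barrier of 6.4 kcal/mol in the gas phase. The conductor-like model raises the barrier by 2.0 kcal/mol in acetonitrile and raises it by 1.1 kcal/mol in toluene. SMD raises the barrier by 3.1 kcal/mol in acetonitrile and raises it by 1.3 kcal/mol in toluene. Between the conductor-like model and SMD the barrier differs most for acetonitrile: by 1.1 kcal/mol, SMD's being the higher. Charges are IAO charges. The named atoms are H4, H5, B4, N5, O8 and C9 as drawn: H5-O8 and H4-C9 form, H5-N5 and B4-H4 break, C9-O8 drops to a single bond, and B4-N5 is drawn as a single bond on both sides. Signs aside, the named atoms bear 0.12 e less charge at the transition state than at the reactant end of the path. Take 100 steps computed alike whose named atoms bear over 0.10 e less charge, signs aside, at the transition state: acetonitrile in the conductor-like model lowers the barrier in 31 of them, leaves it about the same in 35 and raises it in 34; this step is among the 34 with the higher barrier; in SMD acetonitrile raises this step's barrier.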